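Let us put the reactant on the board, `[NH2:7][O:6][CH3:9]`, and just read it. O6 sits in the middle, with the amino nitrogen N7 on one side and the methyl carbon C9 on the other. N7 carries H7 and a second hydrogen that stays where it is. C9 carries H9 and two further hydrogens that also stay. On the product side we draw `[H]/[N:7]=[O+:6]\[CH2-:9]` next to `[H][H]`. In the drawn skeleton O6 carries a formal positive charge, C9 a formal negative one, and N7 is doubly bonded to O6.

The list of changes is short. N7-H7 breaks. C9-H9 breaks. H7-H9 forms. If we trace H7, N7, O6, C9 and H9 round, the reacting atoms make a ring of five at the transition state.

What would one expect from the drawing alone? The forecaster reasoned that nothing in the reactant would help the charge-separated product. It expected a product of very high energy, and it expected the transition state to be late for that reason. The forecaster pictured H7 as the protic partner and H9 as the hydridic one. It thought that stretching N7-H7 would let the nitrogen lone pair push toward O6, and that C9-H9 would release its hydrogen only afterwards. A free proton or hydride should cost too much in the forecaster's view, so it expected one stage through one saddle point. For the height, the forecaster argued that dihydrogen loss from saturated single bonds would already be costly, and that the charge separation should add to it.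

Now we walk the path. We write two conventions in the corner of the board: unless something else is named, an energy here is an electronic energy at B3LYP-D3(BJ)/def2-SVP in the gas phase, and a barrier is counted from the minimum at the reactant end of the path; and by bond order is meant the Wiberg bond order in the IAO basis.

We start close to the reactant end and look at the two hydrogens and the atoms they hang on. 6% into the stretch of the path in which the bonds change, the electronic energy at B3LYP-D3(BJ)/def2-SVP in the gas phase stands at 30.2 kcal/mol above the minimum at the reactant end of the path; H7-H9 is 1.46 Å long (bond order 0.07), C9-H9 is 1.31 Å long (0.87), N7-H7 is 1.15 Å long (0.86).

Where is the top of the climb? In the calculation, the transition state lies at 56% of the stretch of the path in which the bonds change. The climb to it comes out as a 74.6 kcal/mol barrier in electronic energy above the minimum at the reactant end of the path at B3LYP-D3(BJ)/def2-SVP in the gas phase. Beside it, on the same geometries, stands an 82.3 kcal/mol barrier in electronic energy above the minimum at the reactant end of the path at ωB97M-V/def2-TZVP//B3LYP-D3(BJ)/def2-SVP in the gas phase. On the height, then: the blind forecast of 95.0 kcal/mol for the barrier in electronic energy above the minimum at the reactant end of the path at B3LYP-D3(BJ)/def2-SVP in the gas phase lies 20.4 kcal/mol over the calculated value.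

Next we look past the saddle point, again at the dihydrogen pair and at its distances from C9 and N7. 77% into the stretch of the path in which the bonds change, the electronic energy at B3LYP-D3(BJ)/def2-SVP in the gas phase stands at 72.7 kcal/mol above the minimum at the reactant end of the path; H7-H9 is 0.80 Å long (bond order 0.84), C9-H9 is 2.03 Å long (0.12), N7-H7 is 1.90 Å long (0.14).

How do the three bonds share the stretch? For the carbon end, C9-H9 reaches half of its change at 36% of the stretch of the path in which the bonds change. For the nitrogen end, N7-H7 reaches half of its change at 38% of that stretch, and for the new bond, H7-H9 reaches half of its change at 39% of that stretch. Turning to the sequence: the blind forecast that N7-H7 would change before C9-H9 along the path does not hold: along the path C9-H9 and N7-H7 change together.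

The forecast that the path would run in one stage holds: along the path the bonds change in one stage.

That leaves the place of the saddle point, and here the forecast that the transition state would be late holds: judged by how far the bond changes have come, the transition state is late.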